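Which groups sit on the reacting atoms? The reaction is drawn as `FC(F)(F)[C:9]#[CH:7].C[B:2](C)[Cl:1]>>C[B:2](C)/[C:9](C(F)(F)F)=[CH:7]\[Cl:1]`. On the left stand a terminal alkyne and a borane. In the alkyne, C9 carries the trifluoromethyl group and C7 carries one hydrogen. In the borane, B2 carries two methyl groups and the chlorine Cl1.

What kind of step is this? The step drawn here, read from left to right, is a haloboration of an alkyne, boron and the halogen adding to one side over four centres.

Which bonds change, and which end of the alkyne takes which atom? B2-Cl1 breaks. C9-B2 forms at the end of the alkyne that carries the trifluoromethyl group. C7-Cl1 forms at the end that carries the hydrogen. C9-C7, a triple bond in the alkyne, is a double bond in the product.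

What does each reacting atom bear in the product? C9 now bears the dimethylboryl group and the trifluoromethyl group, and C7 bears the chlorine and the hydrogen. The boron and the chlorine are drawn on the same side of the double bond.

Geometries from B3LYP-D3(BJ)/def2-SVP; on them electronic energies in the gas phase, barriers from the separated molecules. +3.8 kcal/mol: by so much this step's barrier moves from B3LYP-D3(BJ)/def2-SVP, 15.9 kcal/mol, to ωB97M-V/def2-TZVP, 19.7 kcal/mol. The 53 steps of its class computed alike show +4.2 kcal/mol in the median for that change, eight of ten between +2.6 kcal/mol and +4.9 kcal/mol: this step lies inside that span. What carries over to a next step computed alike is the barrier at B3LYP-D3(BJ)/def2-SVP plus the class's median, with an allowance of 1.6 kcal/mol, as an estimate of the barrier at ωB97M-V/def2-TZVP: of the steps counted, eight of ten or more bear that out. If nothing is added, this step's barrier at B3LYP-D3(BJ)/def2-SVP is 3.8 kcal/mol off the one at ωB97M-V/def2-TZVP; adding the median gives 20.1 kcal/mol and leaves 0.4 kcal/mol: within the allowance. The 53 steps counted do not include this step.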